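`CO[CH2:1][C:4][N:9](C)C`

How high is the pass that carries one hydrogen from C1 over to its neighbour C4? I start with the drawing: `CO[CH2:1][C:4][N:9](C)C>>CO/[CH:1]=[CH:4]/[N:9](C)C`.

The step drawn here, read from left to right, is a 1,2-shift of hydrogen in a singlet carbene.

I read the left side. C4 is the carbene carbon, with heavy-atom bonds to C1 and N9 and no hydrogen. C1 carries the methoxy group and two hydrogens, and H1 is one of them. N9 carries two methyl groups. Now the right side. The former H1 sits on C4, and C1 keeps its oxygen and one hydrogen. C1 and C4 are directly bonded, so H1 moves between neighbouring atoms. I write down the changes. H1-C4 forms. H1-C1 breaks. C1-C4 rises to a double bond.

Three questions come next. What does the moving hydrogen look like at the top of the pass? Which of H1-C4 and H1-C1 has come further? Which atom takes up electrons on the way?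

I take the scale from the ends of the path: H1-C1 at 1.12 Å at the reactant end of the path and H1-C4 at 1.09 Å at the product end of the path. The saddle point has a single imaginary frequency of 1270i cm-1, and its geometry shows lengths of 1.32 Å for H1-C4 and 1.38 Å for H1-C1 at the transition state.

Now I need a measure of progress. I use bond orders and charges, and by bond order is meant the Wiberg bond order in the IAO basis, by charge the IAO charge, at B3LYP-D3(BJ)/def2-SVP. H1-C4 has covered 49% of the way to its product bond order at the transition state, and H1-C1 has covered 54% of the way to its product bond order. I settle the second question here: at the transition state, H1-C1 and H1-C4 are about equally far along. On the place of this point along the path, the transition state is central. As for the shape of the whole path, along the path the bonds change in one stage.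

What about the backbone? I find C1-C4 with a bond order of 1.36 at the transition state and C4-N9 with a bond order of 1.27.

On to the electrons. I compare the carbene carbon at both points, and I set -0.20 e on C4 at the reactant end of the path beside -0.30 e on C4 at the transition state. For the carbon that gives up the hydrogen, I set -0.05 e on C1 at the reactant end of the path beside 0.05 e on C1 at the transition state.

Only now do I turn to the height. For the energies, what follows is electronic energy at ωB97M-V/def2-TZVP on geometries from B3LYP-D3(BJ)/def2-SVP in the gas phase, with each barrier counted from the reactant at its lowest located minimum, wherever nothing else is named. The pass I asked about comes out as a barrier of 27.2 kcal/mol in electronic energy above the reactant at its lowest located minimum at ωB97M-V/def2-TZVP//B3LYP-D3(BJ)/def2-SVP in the gas phase.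

Does a surrounding medium change that height? At B3LYP-D3(BJ)/def2-SVP, in electronic energy, the SMD (solvation model based on density) continuum model of acetonitrile in place of the gas phase moves the barrier, counted from the reactant at its lowest located minimum, by 0.9 kcal/mol: the two values count as about the same.

One thing remains, and that is where the step ends. The calculation closes it with a reaction energy that comes to -30.7 kcal/mol in electronic energy between the reactant and the product, each at its lowest located minimum at ωB97M-V/def2-TZVP//B3LYP-D3(BJ)/def2-SVP in the gas phase.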